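The forecaster's first thought on seeing the two structures was of the aldehyde: with no Lewis acid present, it should be a demanding reactant. Here they are as drawn, with the reacting atoms labelled: `C[C:4](=[CH2:7])[C:5](F)=[CH2:9].CN(C)C(=O)C[CH:8]=[O:2]>>CN(C)C(=O)C[C@@H:8]1[CH2:7][C:4](C)=[C:5](F)[CH2:9][O:2]1`. As drawn, from left to right, this step is a hetero-Diels-Alder reaction of a diene with a heterodienophile. Partner A is `[CH2:7]=[C:4](C)[C:5](=[CH2:9])F`, which bears C4, C5, C7 and C9, and partner B is `CN(C)C(=O)C[CH:8]=[O:2]`, which bears O2 and C8.

What can you read off the drawing? In partner A, C7 is the methylene end attached to C4, which bears the methyl group. C9 is the methylene end attached to C5, which bears the fluorine. In partner B, C8 is the aldehyde carbon, double-bonded to O2, and a methylene links it to the dimethylamide group. Which bonds must change? C7-C8 forms and C9-O2 forms, and these two new bonds close a six-membered ring that holds O2. In that ring C4-C5 rises to a double bond. C7-C4 drops to a single bond, C5-C9 drops to a single bond and C8-O2 drops to a single bond.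

How high should the climb be? The forecaster judged that the methyl group would make the diene electron rich enough. It thought the amide-bearing methylene would activate the aldehyde somewhat as a weak withdrawing unit. Even so, the forecaster expected a barrier above that of an all-carbon counterpart of comparable substitution.

And the two new bonds? The forecaster reasoned that C8 would be the electron-poor site and that C7 would be the nucleophilic end of the diene. It expected the fluorine on C5 to reduce the nucleophilic character at C9. From this the forecaster pictured a short carbon-carbon contact and a much longer carbon-oxygen contact at the transition state.

What about the look of the transition state as a whole? The forecaster reasoned that one advanced bond and one hardly begun should put it near the middle of the path.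

Now open the calculation: here the level is ωB97M-V/def2-TZVP//B3LYP-D3(BJ)/def2-SVP in the gas phase, energies are told in electronic energy and a barrier is measured from the separated molecules, save where something else is named. The transition state computed for this step is the endo one. How high is the climb? The calculation gives a 26.5 kcal/mol barrier above the separated molecules, in electronic energy at ωB97M-V/def2-TZVP//B3LYP-D3(BJ)/def2-SVP in the gas phase. The blind forecast of 25.0 kcal/mol for the barrier in electronic energy above the separated molecules at ωB97M-V/def2-TZVP//B3LYP-D3(BJ)/def2-SVP in the gas phase turned out 1.5 kcal/mol too low, which counts as a hit. For the step as a whole there is a -28.2 kcal/mol reaction energy between the separate, relaxed molecules of the two sides, in electronic energy at ωB97M-V/def2-TZVP//B3LYP-D3(BJ)/def2-SVP in the gas phase.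

Turn next to the saddle point itself. The optimised structure has C7-C8 measuring 1.94 Å at the transition state. The forecast of 2.10 Å for C7-C8 turned out 0.16 Å too long. At the oxygen end of the ring you find C9-O2 measuring 2.12 Å. The forecast of 2.65 Å for C9-O2 turned out 0.53 Å too long. In the finished ring you then have C7-C8 measuring 1.53 Å at the product end of the path and C9-O2 measuring 1.40 Å.

Which pair of frontier orbitals lies closer in energy? The gap from the HOMO of partner A to the LUMO of partner B at B3LYP-D3(BJ)/def2-SVP, 5.3 eV, is smaller than the gap from the HOMO of partner B to the LUMO of partner A at B3LYP-D3(BJ)/def2-SVP, 5.9 eV. To go from there to the electrons themselves you need a convention: bond orders are Wiberg bond orders in the IAO basis and charges are IAO charges, at B3LYP-D3(BJ)/def2-SVP. Look at the two molecules as wholes. Partner A has given up 0.24 e of charge at the transition state, and partner B has taken up 0.24 e of charge at the transition state.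

What has happened to the bonds of the diene? In that frame you see C4-C5 with a bond order of 1.33 at the transition state, C7-C4 with a bond order of 1.35 and C5-C9 with a bond order of 1.49. The carbonyl shows C8-O2 with a bond order of 1.41. And the two new bonds? The bond order of C9-O2 at the transition state, 0.32, is smaller than that of C7-C8, 0.52. Along the path the bonds change in one stage. How far has each new bond come? C7-C8 has made 52% of its change in bond order at the transition state, and C9-O2 has made 32% of its change in bond order. On average the two forming bonds stand at 42% of their change in bond order. The blind forecast that the transition state would be central holds: the saddle point is central.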